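`c1c(cccc1C(N(C[CH:4]=[CH2:5])c1ccc(c(N(C)C(c2ccc(OC)c(c2)OC)=O)[c:8]1)C)=O)N(C)C`

How high is the barrier when the ring carbon C8 bonds to C5, the terminal alkene carbon of a chain on a neighbouring nitrogen? The reaction as drawn: `c1c(cccc1C(N(C[CH:4]=[CH2:5])c1ccc(c(N(C)C(c2ccc(OC)c(c2)OC)=O)[c:8]1)C)=O)N(C)C>>[CH2:5]1[c:8]2c(ccc(C)c2N(C)C(c2cc(c(OC)cc2)OC)=O)N(C[CH:4]1)C(=O)c1cccc(N(C)C)c1`.

What happens here is an attack of an aryl radical on an allyl group that closes a six-membered ring.

What do the structures settle before any calculation? In the reactant, C8 carries no hydrogen and holds the open valence. Each of its two ring neighbours bears an amide nitrogen. One nitrogen holds a methyl group and a dimethoxybenzoyl group; the other holds the allyl chain and a dimethylaminobenzoyl group. C4 and C5 make up the double bond of that chain, and C5 is its methylene carbon. C5-C8 forms. C5-C4 becomes single. The drawn structures mark no bond that breaks. In the product, C4 carries the open valence and sits in the new ring.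

What has to be known next? How far apart are C5 and C8 in the transition state, and how much has C5-C4 stretched there? The reactant shows C5-C4 measuring 1.32 Å at the reactant end. The transition state shows C5-C8 measuring 2.37 Å at the saddle, alongside a C5-C4 distance of 1.34 Å at the saddle point. The product shows C5-C8 measuring 1.51 Å in the path's last minimum, alongside a C5-C4 distance of 1.49 Å at the product end.

Now the energy: the scale is gas-phase free energy (low modes after Grimme, 1 atm and 298 K), from the minimum on the reactant side. The source of the energies and structures is OrbMol v2 (a neural network potential).

For this step, the calculation returns a barrier of 3.6 kcal/mol. And where does the step finish? It comes out with a reaction energy that comes to -39.7 kcal/mol from one end of the path to the other. One initial conformer stands behind the barrier. The potential approximates ωB97M-V/def2-TZVPD.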